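Reactant end of the path, nothing new bonded yet: two separate molecules, and I want the atoms straight for later. The whole change as drawn is `CC/[CH:1]=[N+:7](/C)[CH2-:6].C[C:4]#[C:3]CO>>CC[C@@H:1]1[N:7](C)[CH2:6][C:4](C)=[C:3]1CO`. The step drawn here, read from left to right, is a 1,3-dipolar cycloaddition of an azomethine ylide to an alkyne.

Take the ylide on its own, `CC/[CH:1]=[N+:7](/C)[CH2-:6]`. C1 carries the ethyl group and is drawn double-bonded to N7. N7 carries a methyl group and the formal positive charge. C6 is a methylene end, singly bonded to N7, with the formal negative charge. So the three-atom unit C1, N7, C6 is the part that reacts, with C1 and C6 as its two outer carbons.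

The alkyne is `C[C:4]#[C:3]CO`. C3 and C4 are the two carbons of the triple bond. C4 carries a methyl group, C3 a hydroxymethyl group.

Now read across to `CC[C@@H:1]1[N:7](C)[CH2:6][C:4](C)=[C:3]1CO`. Two bonds form, C1-C3 and C6-C4. That closes a ring of five atoms: C1, C3, C4, C6 and N7. C1-N7 drops to a single bond. C3-C4 is drawn triple on the left and double on the right. C1 keeps its ethyl group, C3 its hydroxymethyl group, C4 and N7 their methyl groups, and the formal charges are gone.

Conventions for everything below: here the level is B3LYP-D3(BJ)/def2-SVP in the gas phase, energies are told in electronic energy and a barrier is measured from the complex of the two partners, save where something else is named. Also, charges are IAO charges and bond orders are Wiberg bond orders in the IAO basis. Along the path the bonds change in one stage.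

Now along the path, with C1-C3 and C6-C4 as the two distances to follow. Where does the transition state lie? The transition state lies at 27% of the stretch of the path in which the bonds change. The bonds to read there are C1-C3 and C6-C4: at 27% of the stretch of the path in which the bonds change, the electronic energy at B3LYP-D3(BJ)/def2-SVP in the gas phase is 4.6 kcal/mol above the complex of the two partners, with C1-C3 at 2.51 Å (bond order 0.19), C6-C4 at 2.48 Å (0.21).

How high is that climb? The calculation has a barrier of 4.6 kcal/mol above the complex of the two partners, in electronic energy at B3LYP-D3(BJ)/def2-SVP in the gas phase. Next to it stands a barrier of 5.9 kcal/mol above the complex of the two partners, in electronic energy at ωB97M-V/def2-TZVP//B3LYP-D3(BJ)/def2-SVP in the gas phase.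

How far have C1-C3 and C6-C4 come in bond order at the transition state? The two forming bonds have made 19% of their change in bond order at the transition state, on average: by that measure (under 40% early, over 60% late) it is early; where it lies on the way, in per cent of the stretch, is another measure.

Then on to C1-C3 and C6-C4 once more: at 76% of the stretch of the path in which the bonds change, the electronic energy at B3LYP-D3(BJ)/def2-SVP in the gas phase is 32.2 kcal/mol below the complex of the two partners, with C1-C3 at 1.92 Å (bond order 0.78), C6-C4 at 1.76 Å (0.86).

The path goes on beyond the point at 76% of that stretch: the energy there is still 45.1 kcal/mol above the minimum at the product end of the path. The calculation gives a -77.3 kcal/mol reaction energy between the minima at the two ends of the path, in electronic energy at B3LYP-D3(BJ)/def2-SVP in the gas phase.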